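Question: how high is the barrier of the step below, and what does its transition state look like? The step as drawn is `C[n:7]1[n:5][n:2][c:3](-c2ccc(Br)o2)[n:8]1>>C[N-:7][N+:8]#[C:3]c1ccc(Br)o1.[N:5]#[N:2]`. As drawn, from left to right, this step is a loss of dinitrogen from a 2,5-disubstituted tetrazole to a nitrile imine.

The forecaster could see the structures, the bonds that change, the level and the medium, and it could see no number of the calculation. The structures give this much. The reactant is a five-membered ring of four nitrogen atoms and one carbon atom. N7 carries a methyl group, and C3 carries a furan ring with a bromine atom on it. C3-N2 and N7-N5 break, so N5 and N2 leave as dinitrogen. C3, N8 and N7 stay joined as a chain in the nitrile imine, which is drawn with a triple bond between C3 and N8, a positive formal charge on N8 and a negative one on N7.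

For the barrier, the forecaster reasoned that the ring would give up its stabilisation entirely. It expected the nitrile imine to be a reactive dipole of high energy. It thought the strong triple bond of dinitrogen would pay back only part of that cost. It reasoned that the bromofuryl group would lower the barrier somewhat through conjugation with the developing C3-N8 multiple bond. The methyl group on N7 was thought to do little.

For the geometry, the forecaster reasoned that N7-N5, a nitrogen-nitrogen single bond, would be intrinsically weaker than the carbon-nitrogen bond C3-N2. It expected the stretch at N7-N5 to be the greater of the two. It judged that neither bond would be extremely elongated and that the dinitrogen fragment would not yet have contracted fully. The forecaster concluded that the transition state would be central.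

Now the answer from the calculation. The path has a single stage, and its transition state has a single imaginary frequency of 436i cm-1. Energies are given in electronic energy at ωB97M-V/def2-TZVP//B3LYP-D3(BJ)/def2-SVP in the gas phase, unless something else is named, and a barrier is counted from the reactant at its lowest located minimum. For the two sides of the step, the computed result is a reaction energy of 24.9 kcal/mol in electronic energy between the separate, relaxed molecules of the two sides at ωB97M-V/def2-TZVP//B3LYP-D3(BJ)/def2-SVP in the gas phase. The climb to the transition state comes to a barrier of 51.5 kcal/mol in electronic energy above the reactant at its lowest located minimum at ωB97M-V/def2-TZVP//B3LYP-D3(BJ)/def2-SVP in the gas phase. The blind forecast of 45.0 kcal/mol for the barrier in electronic energy above the reactant at its lowest located minimum at ωB97M-V/def2-TZVP//B3LYP-D3(BJ)/def2-SVP in the gas phase came out 6.5 kcal/mol too low.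

Next come the two ring bonds that break. The optimised structures have C3-N2 at 1.36 Å at the reactant end of the path and C3-N2 at 1.80 Å at the transition state. The forecast of 1.95 Å for C3-N2 came out 0.15 Å too long, which counts as a hit. The second of the pair appears with N7-N5 at 1.33 Å at the reactant end of the path and N7-N5 at 2.09 Å at the transition state. The forecast of 2.10 Å for N7-N5 came out 0.01 Å too long, which counts as a hit.

Lengths alone leave open how much of each bond remains, and the electron count of the bonds comes next. By bond order is meant the Wiberg bond order in the IAO basis, by charge the IAO charge, at B3LYP-D3(BJ)/def2-SVP. The saddle point has C3-N2 with a bond order of 0.54 at the transition state and N7-N5 with a bond order of 0.37. The three bonds that stay in the fragments appear there as C3-N8 with a bond order of 1.80, N5-N2 with a bond order of 2.48 and N8-N7 with a bond order of 1.44.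

The motion across the saddle point divides as follows: C3-N2 makes up 78% of the stretching of the two breaking bonds in the imaginary mode, and N7-N5 makes up 22% of the stretching of the two breaking bonds in the imaginary mode.

The charges can be read at the atoms that the drawing gives a new role. On N7 the calculation has a charge of 0.15 e on N7 at the reactant end of the path and a charge of -0.15 e on N7 at the transition state. On N2, which leaves in dinitrogen, the same two points carry a charge of -0.22 e on N2 at the reactant end of the path and a charge of -0.07 e on N2 at the transition state.

That leaves the position of the transition state on the path. C3-N2 has made 60% of its change in bond order, and N7-N5 has made 72% of its change in bond order. Over the pair, on average the two breaking bonds stand at 66% of their change in bond order. The blind forecast that the transition state would be central does not hold: the transition state is late.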